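Look at what sits on the reacting atoms in `[H]/[N:4]=[NH+:6]\[CH2-:9].C[CH2:3][C:1](=O)O>>C[CH2:3][CH2:9][NH:6][NH:4][C:1](=O)O`. The partner on the left is a chain of three heavy atoms. C9 is a methylene end with a formal minus charge. It is bonded to N6, which carries one hydrogen and a formal plus charge, and N6 is double-bonded to N4, which carries one hydrogen of its own. The partner on the right is a small carboxylic acid. C1 is the acid carbon, holding its carbonyl oxygen and its hydroxyl group, and C3 next to it is a methylene carbon with a methyl group on it.

Now compare the two sides as drawn. In the product C3 is bonded to C9 and C1 is bonded to N4, so the acid group has moved off carbon and onto nitrogen. Two bonds form, C9-C3 and N4-C1, and one breaks, C3-C1. C1 swaps C3 for N4 as a neighbour, and C3 swaps C1 for C9. N4-N6, drawn double, drops to a single bond. The product as drawn carries no formal charges. All of this belongs to one reaction step, and at the transition state the reacting atoms form a ring of five atoms.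

Three things are open. How high is the barrier? Where along the path does the transition state lie? Do the bonds change together or one after the other?

For what comes next, unless something else is named, an energy here is an electronic energy at B3LYP-D3(BJ)/def2-SVP in the gas phase, and a barrier is counted from the complex of the two partners. Likewise, by bond order is meant the Wiberg bond order in the IAO basis, by charge the IAO charge.

The bonds to watch are the two new ones and the one that breaks. Take them on the way up, where at 24% of the stretch of the path in which the bonds change the electronic energy at B3LYP-D3(BJ)/def2-SVP in the gas phase is 37.1 kcal/mol above the complex of the two partners, with C9-C3 at 2.85 Å (bond order 0.02), N4-C1 at 1.80 Å (0.45), C3-C1 at 1.60 Å (0.91).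

Where is the top of the path? The transition state lies at 54% of the stretch of the path in which the bonds change, and judged by how far the bond changes have come, the transition state is central. The climb to it comes out as a 58.2 kcal/mol barrier in electronic energy above the complex of the two partners at B3LYP-D3(BJ)/def2-SVP in the gas phase. Beside it stands a 59.1 kcal/mol barrier in electronic energy above the complex of the two partners at ωB97M-V/def2-TZVP//B3LYP-D3(BJ)/def2-SVP in the gas phase.

And the sequence of the bonds? Along the path C9-C3 lags behind N4-C1, and along the path C3-C1 lags behind N4-C1. Along the path the bonds change in one stage.

How do the same three bonds look on the far side of the top?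

Past the top, at 75% of the stretch of the path in which the bonds change the electronic energy at B3LYP-D3(BJ)/def2-SVP in the gas phase is 43.0 kcal/mol above the complex of the two partners, with C9-C3 at 2.38 Å (bond order 0.68), N4-C1 at 1.43 Å (1.04), C3-C1 at 2.36 Å (0.12).

The point at 75% of that stretch is not the path's end: its energy stands 76.9 kcal/mol above the minimum at the product end of the path.

The calculation gives a reaction energy of -33.9 kcal/mol in electronic energy between the minima at the two ends of the path at B3LYP-D3(BJ)/def2-SVP in the gas phase.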